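Two bonds have to be made in `Clc1ccc([C:9]([CH:3]=[C:7]=[O:8])=[O:10])cc1.C[C:2]#[C:6]C>>C[c:2]1[o:10][c:9](-c2ccc(Cl)cc2)[cH:3][c:7](=[O:8])[c:6]1C`: O10-C2 and C7-C6, and no drawn bond has to be broken outright. In `[O:8]=[C:7]=[CH:3][C:9](=[O:10])c1ccc(Cl)cc1`, O10 is the carbonyl oxygen on C9, and C7 is the ketene carbon that carries O8 and is joined to C3. In `C[C:2]#[C:6]C`, C2 and C6 are the two ends of the triple bond, and each carries a methyl group. The product `C[c:2]1[o:10][c:9](-c2ccc(Cl)cc2)[cH:3][c:7](=[O:8])[c:6]1C` holds a six-membered ring. Within it, C9-C3 rises to a double bond, O10-C9 drops to a single bond, C3-C7 drops to a single bond, and the triple bond C2-C6 drops to a double bond. The chlorophenyl group stays on C9, C3 keeps its hydrogen, and O8 stays on C7 as the carbonyl oxygen of the ring. As drawn, from left to right, this step is a [4+2] cycloaddition of an alpha-oxoketene with an alkyne to a 4H-pyran-4-one.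

How high is the barrier on the way to this ring? From which point is it counted, and what becomes of the number when the zero moves or the level changes? Energies are given in electronic energy at ωB97M-V/def2-TZVP//B3LYP-D3(BJ)/def2-SVP in the gas phase, unless something else is named, and a barrier is counted from the separated molecules. In the calculation this step has a barrier of 20.6 kcal/mol in electronic energy above the separated molecules at ωB97M-V/def2-TZVP//B3LYP-D3(BJ)/def2-SVP in the gas phase.

The two molecules also meet in a complex at the reactant end of the path, and this minimum offers a second zero. The same saddle point then has a barrier of 26.7 kcal/mol in electronic energy above the complex of the two partners at ωB97M-V/def2-TZVP//B3LYP-D3(BJ)/def2-SVP in the gas phase. The two zeros can also be compared at the level of the optimised geometries. Counted from the complex of the two partners the barrier in electronic energy at B3LYP-D3(BJ)/def2-SVP in the gas phase is 7.7 kcal/mol higher than counted from the separated molecules. One caution: in a basis of this size each partner borrows the other's basis functions once the two are close, which lowers the complex and the transition state by a few kcal/mol against the separated molecules (basis-set superposition).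

The next question concerns the level of theory, with the geometries held fixed. On the geometries optimised at B3LYP-D3(BJ)/def2-SVP, the saddle point's and those of the minima on both sides, the barrier in electronic energy above the separated molecules in the gas phase comes to 13.1 kcal/mol at B3LYP-D3(BJ)/def2-SVP, 16.6 kcal/mol at B3LYP-D3(BJ)/def2-TZVP, 21.7 kcal/mol at M06-2X/def2-TZVP, 18.0 kcal/mol at ωB97X-D/def2-SVP and 20.6 kcal/mol at ωB97M-V/def2-TZVP. Each of these values can then be compared with the value at the geometries' own level, one level at a time. Set against B3LYP-D3(BJ)/def2-SVP, B3LYP-D3(BJ)/def2-TZVP//B3LYP-D3(BJ)/def2-SVP raises the barrier, counted from the separated molecules, by 3.5 kcal/mol, both in electronic energy in the gas phase. In the same way, set against B3LYP-D3(BJ)/def2-SVP, ωB97X-D/def2-SVP//B3LYP-D3(BJ)/def2-SVP raises the barrier, counted from the separated molecules, by 4.9 kcal/mol, both in electronic energy in the gas phase. Likewise, set against B3LYP-D3(BJ)/def2-SVP, M06-2X/def2-TZVP//B3LYP-D3(BJ)/def2-SVP raises the barrier, counted from the separated molecules, by 8.6 kcal/mol, both in electronic energy in the gas phase.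

Where does the step lead once the ring is closed? The step has a reaction energy in electronic energy between the minima at the two ends of the path at B3LYP-D3(BJ)/def2-SVP in the gas phase that comes to -53.5 kcal/mol. The path has a reaction energy in electronic energy between the minima at the two ends of the path at ωB97M-V/def2-TZVP//B3LYP-D3(BJ)/def2-SVP in the gas phase that comes to -49.2 kcal/mol.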